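I start with what is drawn. The trimethylsilyl member is `C[Si](C)(C)[N:9]=[N+:2]=[N-:6].C/[CH:1]=[CH:7]\C=O>>C[Si](C)(C)[N:9]1[N:2]=[N:6][C@@H:1](C)[C@H:7]1C=O`. The azide chain runs N9, N2, N6. The trimethylsilyl group sits on N9, and N6 stands at the other end of the chain. The partner `C/[CH:1]=[CH:7]\C=O` carries a methyl group on C1 and an aldehyde group on C7. Two bonds form: N9-C7 and N6-C1. C7-C1 and N9-N2 each drop to a single bond. The product holds a ring of five atoms: N9, N2, N6, C1, C7. That settles the first member.

Now the change. The second member uses `Cc1ccc([N:9]=[N+:2]=[N-:6])cc1`, with a 4-methylphenyl group on N9. Nothing else differs. So the varied group stands directly on an atom that gains a bond. I commit to that as my starting point.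

What would one expect from these structures? The forecaster reasoned that the azide would play the electron-rich role against this aldehyde partner. The forecaster thought the 4-methylphenyl group would be conjugated with the azide. Part of that conjugation should be lost when the azide bends. The methyl group on the ring should help only slightly. The forecaster expected the trimethylsilyl group to act as a strong donor through silicon. That donation should make N6 a better nucleophile toward C1. The silyl group would have no conjugation to give up on bending. The forecaster thought the nitrogen-silicon bond would make the azide fragment easier to bend. The forecaster expected the trimethylsilyl member to have the lower barrier. The forecaster guessed a definite size for the gap.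

Here the level is ωB97M-V/def2-TZVP//B3LYP-D3(BJ)/def2-SVP in the gas phase, energies are told in electronic energy and a barrier is measured from the separated molecules, save where something else is named. The blind forecast that the trimethylsilyl member would have the lower barrier does not hold: the barrier in electronic energy above the separated molecules at ωB97M-V/def2-TZVP//B3LYP-D3(BJ)/def2-SVP in the gas phase for the trimethylsilyl member, 20.2 kcal/mol, is higher than that for the 4-methylphenyl member, 18.6 kcal/mol. On the size of the gap, the blind forecast of 2.5 kcal/mol for the gap by which the trimethylsilyl member would lie below the other, both barriers taken in electronic energy above the separated molecules at ωB97M-V/def2-TZVP//B3LYP-D3(BJ)/def2-SVP in the gas phase, came out 4.1 kcal/mol too large.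

I write the difference down: the barrier in electronic energy above the separated molecules at ωB97M-V/def2-TZVP//B3LYP-D3(BJ)/def2-SVP in the gas phase of the 4-methylphenyl member lies 1.6 kcal/mol below that of the trimethylsilyl member. I keep one further pair of barriers beside it. The barrier in electronic energy above the separated molecules at B3LYP-D3(BJ)/def2-SVP in the gas phase for the 4-methylphenyl member, 13.2 kcal/mol, is lower than that for the trimethylsilyl member, 14.4 kcal/mol.

Now the transition states. Charges are IAO charges and bond orders are Wiberg bond orders in the IAO basis, at B3LYP-D3(BJ)/def2-SVP. The group sits on N9. The next bond to ask about is N9-C7. N9-C7 at the transition state of the trimethylsilyl member, 2.11 Å, is shorter than that bond at the transition state of the 4-methylphenyl member, 2.20 Å. Then the other new bond, and the carbons. The two members are about the same in the N6-C1 distance, the charge on C7 and the charge on C1, all at the transition state.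

I look inside each member now. N9-C7 at the transition state of the trimethylsilyl member, 2.11 Å, is longer than N6-C1, 1.99 Å. N9-C7 at the transition state of the 4-methylphenyl member, 2.20 Å, is longer than N6-C1, 1.98 Å. I note the progress of that pair of bonds: at the transition state of the 4-methylphenyl member, N9-C7 is less advanced than N6-C1. I place each saddle point on its path. The transition state of the trimethylsilyl member is central, and the transition state of the 4-methylphenyl member is early.

Next I take the two nitrogen ends. The charge on N9 at the transition state of the trimethylsilyl member, -0.40 e, is more negative than that at the transition state of the 4-methylphenyl member, -0.16 e. The charge on N6 at the transition state of the trimethylsilyl member, -0.21 e, is more negative than that at the transition state of the 4-methylphenyl member, -0.16 e.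

Then I go to the end of the step. The reaction energy in electronic energy between the separate, relaxed molecules of the two sides at ωB97M-V/def2-TZVP//B3LYP-D3(BJ)/def2-SVP in the gas phase for the 4-methylphenyl member, -28.6 kcal/mol, is lower than that for the trimethylsilyl member, -22.7 kcal/mol.

Does the N9-C7 distance at the transition state go along with the barrier here?

In this pair the lower barrier in electronic energy above the separated molecules at ωB97M-V/def2-TZVP//B3LYP-D3(BJ)/def2-SVP in the gas phase goes with the longer N9-C7 distance at the transition state.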